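How high is the climb between the two structures in front of you? Here they are: `COc1ccc([C:9]#[N+:6][N-:2][C:8](OC)=[O:7])cc1>>COc1ccc(-[c:9]2[o:7][c:8](OC)[n:2][n:6]2)cc1`. The step drawn here, read from left to right, is a ring closure of an N-acyl nitrile imine to a 1,3,4-oxadiazole. The ring closes through the carbonyl oxygen of the alkoxycarbonyl group on nitrogen, not through that group's alkoxy oxygen.

Read the drawing with me. What has to form? One new bond, C9-O7, and that bond closes a ring. Count the ring in the product: five atoms. What else has to change? Write the product with localised bonds and you can see it: C8-O7 drops to a single bond, N2-C8 rises to a double bond, and C9-N6, a triple bond on the left, stands as a double bond on the right. What sits on these atoms? C9 carries the methoxyphenyl ring, C8 carries a methoxy group, and the left side has a formal plus on N6 and a formal minus on N2.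

That gives you three questions for the transition state. How far apart are the two closing atoms? How far have the bonds moved? Do the charges on the closing atoms shift?

By bond order is meant the Wiberg bond order in the IAO basis, by charge the IAO charge, at B3LYP-D3(BJ)/def2-SVP. Take the distance now: the optimised saddle point has a C9-O7 distance of 2.23 Å at the transition state, set beside a C9-O7 distance of 1.38 Å at the product end of the path. And the new bond? C9-O7 stands at 19% of its change in bond order at the transition state, with C9-O7 with a bond order of 0.22. The other three bonds show C8-O7 with a bond order of 1.55, N2-C8 with a bond order of 1.20 and C9-N6 with a bond order of 2.17.

What about the charges? The calculation has a charge of 0.11 e on C9 at the reactant end of the path and a charge of 0.20 e on C9 at the transition state. The oxygen end shows a charge of -0.50 e on O7 at the reactant end of the path and a charge of -0.48 e on O7 at the transition state.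

Where does all this place the saddle point between the two ends? The transition state is early, and the path runs in one stage.

Now back to your opening question, the height. Barriers are counted from the reactant at its lowest located minimum; unless something else is named they are given in electronic energy, in the gas phase, at ωB97M-V/def2-TZVP//B3LYP-D3(BJ)/def2-SVP. The climb comes out as a barrier of 9.2 kcal/mol in electronic energy above the reactant at its lowest located minimum at ωB97M-V/def2-TZVP//B3LYP-D3(BJ)/def2-SVP in the gas phase. And where does the step end? The two ends of the step are separated by a -30.2 kcal/mol reaction energy in electronic energy between the separate, relaxed molecules of the two sides at ωB97M-V/def2-TZVP//B3LYP-D3(BJ)/def2-SVP in the gas phase.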